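Start with the groups, class, before anything else. Here is the drawing: `[N-:3]=[N+:5]=[O:7].O=C(C(F)(F)F)[C:1]1=[CH:2]CCC1>>O=C(C(F)(F)F)[C@@:1]12CCC[C@@H:2]1[N:3]=[N:5][O:7]2`. What sits on the reacting atoms? C1 carries a carbonyl group, and that carbonyl carbon bears a trifluoromethyl group. Its neighbour C2 carries one hydrogen. C1 and C2 both belong to a ring of five carbons. In the other molecule you read the chain N3, N5, O7, with N3 and O7 at its ends, a formal positive charge on N5 and a formal negative charge on N3.

As drawn, from left to right, this step is a 1,3-dipolar cycloaddition of nitrous oxide to an alkene.

Which bonds must change? Look at the product: O7 is bonded to C1 and N3 to C2, so two new bonds form, O7-C1 and N3-C2. C1-C2 drops to a single bond, and O7-N5 drops to a single bond. At the saddle point the reacting atoms form a ring of five atoms. That structure is s-cis: the non-reacting carbonyl group on C1 has its oxygen on the same side of its bond to C1 as the double bond C1-C2.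

Where do the structures come from? The saddle point and the minima on both sides were optimised at B3LYP-D3(BJ)/def2-SVP in the gas phase, and every other level you meet today is a single point on those geometries. Two things are open. How high is the barrier at each level? And how far does the number differ from level to level?

Unless something else is named, an energy here is an electronic energy at B3LYP-D3(BJ)/def2-SVP in the gas phase and a barrier is counted from the separated molecules. The calculation starts you off with a barrier of 23.0 kcal/mol in electronic energy above the separated molecules at B3LYP-D3(BJ)/def2-SVP in the gas phase. Now take the other levels, one name at a time. Next in the series stands a barrier of 27.7 kcal/mol in electronic energy above the separated molecules at B3LYP/6-31G(d)//B3LYP-D3(BJ)/def2-SVP in the gas phase. Then you have a barrier of 27.9 kcal/mol in electronic energy above the separated molecules at B3LYP-D3(BJ)/def2-TZVP//B3LYP-D3(BJ)/def2-SVP in the gas phase. The following name brings a barrier of 27.1 kcal/mol in electronic energy above the separated molecules at PBE0-D3(BJ)/def2-TZVP//B3LYP-D3(BJ)/def2-SVP in the gas phase. The series closes with a barrier of 32.2 kcal/mol in electronic energy above the separated molecules at ωB97X-D/def2-TZVP//B3LYP-D3(BJ)/def2-SVP in the gas phase.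

Now the reaction energies, in the same order. The geometries' own level comes with a -5.7 kcal/mol reaction energy in electronic energy between the separate, relaxed molecules of the two sides at B3LYP-D3(BJ)/def2-SVP in the gas phase. Next stands a -3.5 kcal/mol reaction energy in electronic energy between the separate, relaxed molecules of the two sides at B3LYP/6-31G(d)//B3LYP-D3(BJ)/def2-SVP in the gas phase. After that you have a -0.3 kcal/mol reaction energy in electronic energy between the separate, relaxed molecules of the two sides at B3LYP-D3(BJ)/def2-TZVP//B3LYP-D3(BJ)/def2-SVP in the gas phase. Then comes a -6.9 kcal/mol reaction energy in electronic energy between the separate, relaxed molecules of the two sides at PBE0-D3(BJ)/def2-TZVP//B3LYP-D3(BJ)/def2-SVP in the gas phase. The series closes with a -4.7 kcal/mol reaction energy in electronic energy between the separate, relaxed molecules of the two sides at ωB97X-D/def2-TZVP//B3LYP-D3(BJ)/def2-SVP in the gas phase.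

Back to the barrier, then. What separates each level from the geometries' own? From B3LYP-D3(BJ)/def2-SVP to B3LYP/6-31G(d)//B3LYP-D3(BJ)/def2-SVP the barrier, counted from the separated molecules, rises by 4.7 kcal/mol; both barriers are in electronic energy in the gas phase. And the next name? From B3LYP-D3(BJ)/def2-SVP to B3LYP-D3(BJ)/def2-TZVP//B3LYP-D3(BJ)/def2-SVP the barrier, counted from the separated molecules, rises by 4.9 kcal/mol; both barriers are in electronic energy in the gas phase. And the one after it? From B3LYP-D3(BJ)/def2-SVP to PBE0-D3(BJ)/def2-TZVP//B3LYP-D3(BJ)/def2-SVP the barrier, counted from the separated molecules, rises by 4.1 kcal/mol; both barriers are in electronic energy in the gas phase. And the final name in the series? From B3LYP-D3(BJ)/def2-SVP to ωB97X-D/def2-TZVP//B3LYP-D3(BJ)/def2-SVP the barrier, counted from the separated molecules, rises by 9.2 kcal/mol; both barriers are in electronic energy in the gas phase.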